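How high is the barrier when this ruthenium carbene closes onto its alkene? We put the step on the board and read it before we touch any energy. `[Ru:5]<-1(<-[CH:2](C[C@H]2[C@@H](C[C@@H]3CC([C@H]([C@H]23)CC=C)=O)O)=[CH2:4]1)([Cl:6])(=[CH:3]c1ccc(cc1)F)([Cl:1])<-[C]1N(c2c(C)cc(cc2C)C)C=CN1c1c(cc(C)cc1C)C>>[Ru:5]1([Cl:1])([Cl:6])([C@H:2](C[C@H]2[C@@H](C[C@@H]3CC([C@H]([C@@H]32)CC=C)=O)O)[CH2:4][C@@H:3]1c1ccc(cc1)F)<-[C]1N(c2c(cc(C)cc2C)C)C=CN1c1c(cc(C)cc1C)C`

What happens here is the closure of a four-membered ring from a ruthenium carbene and a bound alkene. We note our footing before we go on. The neural network potential OrbMol v2 produced both energies and geometries; OrbMol v2 approximates ωB97M-V/def2-TZVPD, and a small network trained at this level on similar steps corrected both geometries and energies. Now we read the board, starting with its notation. An arrow in the drawing shows a ligand atom that lends electrons to the metal, and neighbouring carbons with arrows are held side-on as one unit. Next we take stock around the centre. The ligands of Ru5 at the start include a dimesityl imidazolylidene carbene and two chloride ligands. C3 is the carbene carbon, doubly bonded to Ru5, and it carries a para-fluorophenyl group. C2 and C4 make up the alkene: C4 is a terminal methylene, and C2 carries a methylene tether to a fused bicyclic core with a hydroxyl group, a ketone and an allyl group. The allyl alkene stays untouched in this step. As drawn, C3-C4 forms; the side-on hold of the alkene gives way to a bond from C2 to Ru5. In the final form Ru5, C2, C4 and C3 make one ring, in that order, and both chlorides and the imidazolylidene stay on the metal.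

The drawing leaves us with questions. Which spin state do we assign? How far apart are C3 and C4 at the saddle? Does C4 come near the metal? What happens to the angle between the chlorides?

The complex was treated as a singlet throughout. We begin with the new bond. At the transition state C3-C4 is 2.10 Å, in the second minimum 1.57 Å. The old alkene bond answers. C2-C4 moves from 1.36 Å in the first minimum to 1.42 Å at the transition state and to 1.59 Å in the second minimum. Now we go round the other edges of the ring. Ru5-C3 passes from 1.83 Å through 1.86 Å in the transition structure to 1.97 Å, and Ru5-C2 passes from 2.11 Å at the saddle point to 1.94 Å in the second minimum. We turn to the far corner. At the end C4 is within reach of Ru5, a contact that is not drawn, and Ru5-C4 runs from 2.27 Å at the transition state to 2.20 Å in the second minimum. We finish the geometry with the angles. In the first minimum the angle C3-Ru5-C2 is 109°, at the transition state 96°, in the second minimum 87°. In the first minimum the angle Cl1-Ru5-Cl6 is 170°, at the saddle point 173°, in the second minimum 176°.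

Now we return to our opening question. The zero is the first minimum, with gas-phase electronic energy. We find a saddle point 1.9 kcal/mol above the start. One initial conformer lies behind the barrier. The second minimum then faces 5.8 kcal/mol for the reverse step. Counted from the start, the final form is 3.9 kcal/mol lower. One barrier of the step, forward or back, lies near the error of the method. The electronic energies hold no zero-point energy.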